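`C=C/[CH:2]=[N+:9](/C)[O-:3].FC(F)C[C:4]#[CH:6]>>C=C[C@H:2]1[N:9](C)[O:3][CH:6]=[C:4]1CC(F)F`

`C/[N+:9]([O-:3])=[CH:2]/C1CC1.FC(F)C[C:4]#[CH:6]>>C[N:9]1[O:3][CH:6]=[C:4](CC(F)F)[C@H:2]1C1CC1`

As drawn, from left to right, either reaction is a 1,3-dipolar cycloaddition of a nitrone to an alkyne.

Both reactions share the same alkyne and the same nitrone core of C2, N9 and O3. In each nitrone, C2 is double-bonded to N9, which carries a formal positive charge and a methyl group, and O3 is attached to N9 with a formal negative charge. The alkyne is terminal: C6 carries a hydrogen, and C4 carries a difluoroethyl group, joined through its methylene carbon. In both the vinyl member and the cyclopropyl member, two bonds form, C2-C4 and O3-C6, and no bond breaks as drawn. C2-N9 drops to a single bond, and the triple bond C4-C6 becomes a double bond. The one group that is changed stands on C2, an atom at which a new bond forms: a vinyl group in the vinyl member, a three-membered carbon ring in the cyclopropyl member. Each product is a neutral five-membered ring of C2, C4, C6, O3 and N9, in which C2 is a stereocentre bearing one hydrogen and the changed group. The product of the vinyl member keeps the carbon-carbon double bond of its group, and the product of the cyclopropyl member keeps its three-membered ring.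

Which barrier is the lower is said only for gaps over 1.0 kcal/mol; all barriers here are electronic energies from one level, B3LYP-D3(BJ)/def2-SVP; either member's barrier starts from the separated molecules; no structure is optimised anew in the solvent model: the geometries are the gas-phase ones. In the gas phase, the vinyl member has a barrier of 8.8 kcal/mol and the cyclopropyl member one of 7.7 kcal/mol; between the two lies a gap of 1.1 kcal/mol, the cyclopropyl member being the lower. The vinyl member comes to a barrier of 13.9 kcal/mol in a conductor-like polarizable continuum model of acetonitrile, the cyclopropyl member to one of 12.9 kcal/mol: 1.0 kcal/mol apart, and so too close to call. Set against the gas phase, the conductor-like model of acetonitrile moves the vinyl member's barrier by +5.1 kcal/mol and the cyclopropyl member's by +5.2 kcal/mol; the cyclopropyl member's barrier less the vinyl member's makes a gap of -1.1 kcal/mol before the change and of -1.0 kcal/mol after, a move of 0.1 kcal/mol. For the 266 pairs counted in this class, which 274 reactions make up, the same change of medium moves a barrier by 4.0 kcal/mol in the median and a pair's gap by 0.4 kcal/mol, sizes without sign; eight of ten gaps move by 0.8 kcal/mol or less; where the gap is called in the gas phase, in 183 pairs, the order holds in the conductor-like model of acetonitrile in 162, turns in 1 and is too close to call in 20; this pair is one of those counted. Should a further pair of this class come up, what the gap is in the gas phase serves as the estimate in the conductor-like model of acetonitrile, and 0.8 kcal/mol is what eight of ten keep within; against a gap's 0.4 kcal/mol, a barrier's own median move is 4.0 kcal/mol: twice as much or more; what is counted is how the change of medium carries through a pair, not the error of the continuum model. With 0.1 kcal/mol, the move of this pair's gap lies within the 0.8 kcal/mol that eight of ten keep; the cyclopropyl member has the lower barrier in the gas phase; in the conductor-like model of acetonitrile the two are too close to call.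

How often such an estimate holds was counted on some computed cases of the class; for further cases it may hold less often.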